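Bonds to make and break in `C[C:8](=O)[O:4]/[C:9](CO)=[CH:3]\C>>C[C:8](=O)[CH:3](C)[C:9](CO)=[O:4]`: C3-C8 has to be made, C8-O4 has to be broken. The steps classed with this one are steps that start from one molecule, taken from a public data set and computed anew; they share one pattern of bonds with it: a carbon-carbon bond forms, a carbon-oxygen bond breaks, a carbon-oxygen single bond becomes a double bond and a carbon-carbon double bond becomes a single bond. Membership goes by the changing bonds and by which of them share an atom, not by what else the molecule bears; the largest member has 10 non-hydrogen atoms.

Start with the reactant, an enol acetate. O4 links two carbons: C8, the carbonyl carbon of the acetyl group, and C9, one end of the carbon-carbon double bond. C9 also bears a hydroxymethyl group. The other end of that double bond, C3, bears one hydrogen and a methyl group. C8 bears a methyl group and its carbonyl oxygen, and in the reactant it stands two bonds away from C9 and three from C3. In the step the acetyl group shifts from O4 to C3: C8-O4 breaks and C3-C8 forms. C9-O4 rises to a double bond and C3-C9 drops to a single bond. At the saddle point the reacting atoms C3, C8, O4 and C9 stand in a ring of four atoms. The product is a diketone, with its two carbonyl carbons, C8 and C9, both bonded to C3, and O4 is now the carbonyl oxygen on C9.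

The geometries come from B3LYP-D3(BJ)/def2-SVP; the barriers, electronic energies in the gas phase, count from the minimum at the reactant end of the path. Between B3LYP-D3(BJ)/def2-SVP and ωB97M-V/def2-TZVP this step's barrier moves by +2.5 kcal/mol: from 43.7 kcal/mol to 46.2 kcal/mol. Of its class 82 steps are computed alike: for them that move has a median of +1.4 kcal/mol, and eight of ten lie between -0.2 kcal/mol and +2.8 kcal/mol: this step lies inside that span. A median move of +1.4 kcal/mol is less than the scatter around it: the allowance counts for more than the median; the barrier at ωB97M-V/def2-TZVP of a next step computed alike is estimated by its barrier at B3LYP-D3(BJ)/def2-SVP with the class's median added, give or take 1.6 kcal/mol: the sum lay that near in eight of ten or more of the steps counted. Left as it stands, this step's 43.7 kcal/mol at B3LYP-D3(BJ)/def2-SVP lies 2.5 kcal/mol from its barrier at ωB97M-V/def2-TZVP; adding the median gives 45.1 kcal/mol and leaves 1.1 kcal/mol: within the allowance. This step is one of the 82 steps counted.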